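The question is which bonds change in the step `N[C:6](C[C:9](N)([NH2:5])[CH3:7])=[O:2]>>[H]/[N:5]=[C:9](\N)C[C:6](N)([OH:2])[CH3:7]` and how its barrier is to be read. What changes in this step is this: a carbon-carbon bond forms, a hydrogen-oxygen bond forms, a carbon-carbon bond breaks, a hydrogen-nitrogen bond breaks, a carbon-nitrogen single bond becomes a double bond and a carbon-oxygen double bond becomes a single bond; the class of this step holds steps that start from one molecule, taken from a public data set and computed anew, that share one pattern of such changes with it. In the steps of one class the same bonds change and the same ones share an atom; the members have at most 10 non-hydrogen atoms.

In the reactant, C9 carries four groups: the methyl group C7, the amino group N5, a second amino group and a methylene group. That methylene group links C9 to C6, the carbonyl carbon of a primary amide, which bears the oxygen O2 and an amino group of its own. H5 is one of the two hydrogens on N5. The reactant is one neutral molecule, with amide at one end and two amino groups on a single carbon at the other.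

C9-C7 breaks and C7-C6 forms, so the methyl group changes its carbon from C9 to C6. N5-H5 breaks and O2-H5 forms, so H5 changes its heavy atom from nitrogen to oxygen. In the same step C9-N5 rises to a double bond and C6-O2 drops to a single bond. At the saddle point C6, O2, H5, N5, C9 and C7 form a ring of six atoms.

The product is an amidine whose C9 bears the imine nitrogen N5 with one hydrogen, and whose C6 now bears a hydroxyl group and the methyl group C7 beside its amino group.

In this class one molecule passes through the saddle point; its barriers here are measured from the minimum at the reactant end of the path, at B3LYP-D3(BJ)/def2-SVP, gas phase, on that level's own geometries and harmonic frequencies. Vibrations keep half a quantum each even at absolute zero: the zero-point energy; its change on the way to the saddle point goes into the barrier. With zero-point energy the barrier of this step reads 60.8 kcal/mol, in electronic energy 64.1 kcal/mol: they differ by the correction, -3.3 kcal/mol. Over 53 counted steps of the class: a median correction of -3.3 kcal/mol, -4.6 kcal/mol to -1.9 kcal/mol for four in five; this step's correction lies inside that range. The rule to carry over: electronic barrier less 3.3 kcal/mol gives the barrier with zero-point energy, within 1.4 kcal/mol for at least four in five counted steps. Applied here the rule yields 60.8 kcal/mol, the calculation 60.8 kcal/mol; that leaves 0.0 kcal/mol, which is inside the margin.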